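Question: from the structures alone, how high is the barrier of this cycloaddition, how long are the two forming bonds at the transition state, and where on the path does that transition state lie?

The forecaster thought at once of a cycloaddition in which one molecule supplies four carbons and the other supplies two. The drawn structures show the frame. Partner A is `Br[c:9]1[cH:3][cH:1][cH:7]o1`, which bears C1, C3, C7 and C9, and partner B is `[CH2:2]=[CH:6]/C(N)=[O+]/[B-](F)(F)F`, which bears C2 and C6. C9 bears the bromine, C7 stands on the other side of the ring oxygen, and C6 bears the amide carbon whose oxygen is bound to boron. C9-C2 forms and C7-C6 forms, and the ring oxygen ends as a bridge over the new ring of six carbons.

The forecaster reasoned that the boron group on the oxygen would polarise the two-carbon molecule. It reasoned that the terminal carbon C2 should then be the electrophilic end. The bond to C2 was therefore expected to form first, and the bond to C6 was expected to trail it. The forecaster expected C9-C2 to be the shorter of the two contacts at the transition state, and it thought that the bromine on C9 would not change this. On the energy, the forecaster argued that the five-membered ring should be a reluctant partner, but it expected the boron group to bring the barrier down again. The forecaster assumed that one bond would still be open and the four-carbon unit would be little deformed, so it guessed an early transition state.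

Now the calculated structure. The reacting atoms form a ring of six atoms in the endo, boron anti arrangement, with the amide carbonyl group s-cis to the C2-C6 double bond, and the path has a single stage. In the optimised saddle point one finds C9-C2 at 1.89 Å at the transition state. The forecast of 2.15 Å for C9-C2 came out 0.26 Å too long. The other contact appears as C7-C6 at 2.51 Å. On this second length, the forecast of 2.50 Å for C7-C6 came out 0.01 Å too short, which counts as a hit.

For the electrons a convention is needed: the bond orders are of Wiberg's kind, in the IAO basis and the charges are IAO charges, at B3LYP-D3(BJ)/def2-SVP. Between the two molecules, partner A has given up 0.26 e of charge at the transition state. As to the new bonds, C9-C2 has covered 59% of the way to its product bond order at the transition state, and C7-C6 has covered 25% of the way to its product bond order. On average the two forming bonds stand at 42% of their change in bond order. Regarding the place on the path, the blind forecast that the transition state would be early does not hold: the transition state is central.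

The energy comes next, and what follows is electronic energy at B3LYP-D3(BJ)/def2-TZVP on geometries from B3LYP-D3(BJ)/def2-SVP in the gas phase wherever nothing else is named, with each barrier counted from the separated molecules. The products lie at a -8.0 kcal/mol reaction energy in electronic energy between the separate, relaxed molecules of the two sides at B3LYP-D3(BJ)/def2-TZVP//B3LYP-D3(BJ)/def2-SVP in the gas phase. The climb to the saddle point comes out as a barrier of 11.0 kcal/mol in electronic energy above the separated molecules at B3LYP-D3(BJ)/def2-TZVP//B3LYP-D3(BJ)/def2-SVP in the gas phase. The blind forecast of 10.0 kcal/mol for the barrier in electronic energy above the separated molecules at B3LYP-D3(BJ)/def2-TZVP//B3LYP-D3(BJ)/def2-SVP in the gas phase came out 1.0 kcal/mol too low, which counts as a hit.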